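What has to be known first is what is drawn, and that is `CC(=O)[C:8]#[N+:5][N-:2]C.N#C[C:9](C#N)=[CH2:6]>>CC(=O)[C:8]1=[N:5][N:2](C)[C:9](C#N)(C#N)[CH2:6]1`. The forecaster reasoned that the two cyano groups on C9 would make the methylene carbon C6 the most electrophilic site of the alkene. The step drawn here, read from left to right, is a 1,3-dipolar cycloaddition of a nitrile imine to an alkene. Partner A is `C[N-:2][N+:5]#[C:8]C(C)=O`, which bears N2, N5 and C8, and partner B is `[CH2:6]=[C:9](C#N)C#N`, which bears C6 and C9. The forecaster expected the main interaction to be donation from partner A into partner B. It reasoned that the acetyl group on C8 should raise the barrier a little, and that the two cyano groups should more than compensate. The forecaster concluded that the barrier should stay low. The forecaster expected the distance C8-C6 to be clearly the shorter of the two forming contacts, and it argued that C9 would bear the larger share of the incoming negative charge. With a low barrier and a strongly exothermic ring closure, the saddle point should lie early, with both forming bonds still long against their product values.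

Is there anything to stop at between the two sides of the arrow? The path has a single stage. How much energy is at stake, and on what terms? The level is ωB97M-V/def2-TZVP//B3LYP-D3(BJ)/def2-SVP in the gas phase and the energies are given in electronic energy, unless something else is named; a barrier is counted from the separated molecules. For the whole step the calculation gives a reaction energy in electronic energy between the separate, relaxed molecules of the two sides at ωB97M-V/def2-TZVP//B3LYP-D3(BJ)/def2-SVP in the gas phase that comes to -67.0 kcal/mol. What must each partner spend to take on the shape of the crossing point? The electronic distortion energy of partner A at B3LYP-D3(BJ)/def2-SVP in the gas phase, 6.9 kcal/mol, is larger than that of partner B, 1.8 kcal/mol. What then holds the two distorted partners to each other? Here the computed answer is an electronic interaction energy of -16.7 kcal/mol between the two distorted partners at the transition state at B3LYP-D3(BJ)/def2-SVP in the gas phase. How high is the pass itself? Two figures are needed. The first is a 3.4 kcal/mol barrier in electronic energy above the complex of the two partners at ωB97M-V/def2-TZVP//B3LYP-D3(BJ)/def2-SVP in the gas phase. The second is a -3.0 kcal/mol barrier in electronic energy above the separated molecules at ωB97M-V/def2-TZVP//B3LYP-D3(BJ)/def2-SVP in the gas phase. The blind forecast of 8.0 kcal/mol for the barrier in electronic energy above the separated molecules at ωB97M-V/def2-TZVP//B3LYP-D3(BJ)/def2-SVP in the gas phase was 11.0 kcal/mol too high.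

Energies leave the geometry open. The distances have to be asked for one at a time. The optimised structure has C8-C6 at 2.26 Å at the transition state. The forecast of 2.15 Å for C8-C6 was 0.11 Å too short, which counts as a hit. The other new bond closes between N2 and C9. For that pair the geometry shows N2-C9 at 2.75 Å. The forecast of 2.45 Å for N2-C9 was 0.30 Å too short. What do these distances have to reach? For scale, the path gives C8-C6 at 1.51 Å at the product end of the path and N2-C9 at 1.49 Å.

A distance is still an indirect measure of bonding. What has to be known is how much bond there is. The charges are IAO charges and the bond orders are of Wiberg's kind, in the IAO basis, at B3LYP-D3(BJ)/def2-SVP. The bond order of N2-C9 at the transition state, 0.08, is smaller than that of C8-C6, 0.25. The three bonds of the ring that carry over from the two partners, C8-N5, C6-C9 and N2-N5, have to be checked as well. They stand at C8-N5 with a bond order of 2.00 at the transition state, C6-C9 with a bond order of 1.56 and N2-N5 with a bond order of 1.60. How far is that along the way from start to finish? C8-C6 has made 22% of its change in bond order, and N2-C9 has made 7% of its change in bond order. Along the path N2-C9 lags behind C8-C6. On average the two forming bonds stand at 14% of their change in bond order at the transition state, alongside a synchronicity of 0.49 at the transition state. The blind forecast that the transition state would be early holds: the saddle point is early.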